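`C[CH:3]([N:2]=O)[CH:8](C)[CH2:9]N`

I start with the ring. N2, C3, C8 and C9 are the reacting atoms, and at the saddle point they form a ring of four atoms. The reactant is `C[CH:3]([N:2]=O)[CH:8](C)[CH2:9]N`. I read it off. C3 carries a methyl group and the nitroso nitrogen N2. C8 is its neighbour and carries a methyl group and the methylene C9. C9 carries the amino group.

Now the products: `C/[CH:3]=[CH:8]/C` and `N[CH2:9][N:2]=O`. I go bond by bond. C3-N2 breaks. C8-C9 breaks. C9-N2 forms. C3-C8 rises to a double bond. Two bonds break and one forms, all in the same step. The nitroso group moves from C3 to C9, and the four-carbon chain leaves as the alkene. I commit to that reading.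

The saddle point and the minima on both sides were optimised at B3LYP-D3(BJ)/def2-SVP. Every other level is a single point on those structures. What does the climb cost at the level of the geometries? What does each other level give for it? What does the dispersion term do?

A convention before any number: energies are given in electronic energy at B3LYP-D3(BJ)/def2-SVP in the gas phase, unless something else is named, and a barrier is counted from the minimum at the reactant end of the path. For this step the calculation finds a barrier in electronic energy above the minimum at the reactant end of the path at B3LYP-D3(BJ)/def2-SVP in the gas phase that comes to 53.1 kcal/mol. Across the step there is a reaction energy of 14.9 kcal/mol in electronic energy between the minima at the two ends of the path at B3LYP-D3(BJ)/def2-SVP in the gas phase.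

Next I take away the dispersion term. That leaves a barrier in electronic energy above the minimum at the reactant end of the path at B3LYP/def2-SVP//B3LYP-D3(BJ)/def2-SVP in the gas phase that comes to 53.1 kcal/mol. As for the term itself, at B3LYP-D3(BJ)/def2-SVP, in electronic energy, the D3(BJ) dispersion term moves the barrier, counted from the minimum at the reactant end of the path, by 0.0 kcal/mol, which counts as about the same. The two ends of the path are then separated by a reaction energy of 13.0 kcal/mol in electronic energy between the minima at the two ends of the path at B3LYP/def2-SVP//B3LYP-D3(BJ)/def2-SVP in the gas phase.

Now the next level by name. The single points yield a barrier in electronic energy above the minimum at the reactant end of the path at M06-2X/def2-TZVP//B3LYP-D3(BJ)/def2-SVP in the gas phase that comes to 64.5 kcal/mol. Against the level of the geometries, going from B3LYP-D3(BJ)/def2-SVP to M06-2X/def2-TZVP//B3LYP-D3(BJ)/def2-SVP, in electronic energy in the gas phase, raises the barrier, counted from the minimum at the reactant end of the path, by 11.4 kcal/mol. For the whole step I note a reaction energy of 14.6 kcal/mol in electronic energy between the minima at the two ends of the path at M06-2X/def2-TZVP//B3LYP-D3(BJ)/def2-SVP in the gas phase.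

One level remains. Here the computed result is a barrier in electronic energy above the minimum at the reactant end of the path at ωB97M-V/def2-TZVP//B3LYP-D3(BJ)/def2-SVP in the gas phase that comes to 65.6 kcal/mol. With it comes a reaction energy of 15.1 kcal/mol in electronic energy between the minima at the two ends of the path at ωB97M-V/def2-TZVP//B3LYP-D3(BJ)/def2-SVP in the gas phase. For the shift, going from B3LYP-D3(BJ)/def2-SVP to ωB97M-V/def2-TZVP//B3LYP-D3(BJ)/def2-SVP, in electronic energy in the gas phase, raises the barrier, counted from the minimum at the reactant end of the path, by 12.5 kcal/mol.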